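Look at what is drawn around the reacting atoms: `FC(F)[CH2:7][OH:3].C/[N:8]=[CH:1]/c1cccnc1>>FC(F)[CH:7]=[O:3].C[NH:8][CH2:1]c1cccnc1`. The step drawn here, read from left to right, is an uncatalysed transfer of two hydrogens from an alcohol to an imine. What sits on C7 in the alcohol? You find the hydroxyl group, O3 with H3, then a difluoromethyl group and two hydrogens, of which H7 is the one that moves. And on the imine? N8 carries a methyl group and C1 carries one hydrogen and a pyridine ring, whose nitrogen stands one carbon away from the point of attachment. Now follow each hydrogen. H3 moves between heteroatoms: O3-H3 breaks and H3-N8 forms. H7 moves between carbons: H7-C7 breaks and H7-C1 forms. C7-O3 rises to a double bond, and C1-N8 drops to a single bond. What do you have at the end? You have an aldehyde, with C7 bearing the difluoromethyl group and its remaining hydrogen, and a secondary amine, with C1 now a methylene group between N8 and the pyridine ring. Counted from the separated molecules: electronic energies, gas phase, geometries from B3LYP-D3(BJ)/def2-SVP throughout. This step's barrier is 31.2 kcal/mol at M06-2X/def2-TZVP and 30.1 kcal/mol at ωB97M-V/def2-TZVP: it moves by -1.1 kcal/mol. Of its class 188 steps are computed alike: for them that move has a median of -0.1 kcal/mol, and eight of ten lie between -0.7 kcal/mol and +0.3 kcal/mol: this step lies under the lower end of that span. Little comes from the class's median move, -0.1 kcal/mol, so look to the allowance; the barrier at ωB97M-V/def2-TZVP of a next step computed alike is estimated by its barrier at M06-2X/def2-TZVP with the class's median added, give or take 0.6 kcal/mol: of the steps counted, eight of ten or more bear that out. Left as it stands, this step's 31.2 kcal/mol at M06-2X/def2-TZVP lies 1.1 kcal/mol from its barrier at ωB97M-V/def2-TZVP; once the median is added the distance is 1.0 kcal/mol (the sum: 31.1 kcal/mol): outside the allowance. None of the 188 steps counted is this step.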